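`Clc1ccccc1/[CH:8]=[CH:4]\[CH2:5][O:1][CH:3]=[CH2:9]`

On C8 of the ether `[CH2:9]=[CH:3][O:1][CH2:5]/[CH:4]=[CH:8]\c1ccccc1Cl` sits an ortho-chlorophenyl group, with the chlorine on the ring carbon next to the one attached to C8. C8 also carries one hydrogen and is joined by a double bond to C4, which carries one hydrogen and the methylene carbon C5. In the drawing, the aryl group and C5 stand on the same side of this alkene, in the (Z) arrangement. C5 is bonded to the ether oxygen O1, and O1 to C3, the inner carbon of a vinyl group whose terminal methylene carbon is C9. Hydrogens aside, the aryl group at C8 is therefore the one substituent on the chain of six atoms C9, C3, O1, C5, C4 and C8.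

The reaction as drawn is `Clc1ccccc1/[CH:8]=[CH:4]\[CH2:5][O:1][CH:3]=[CH2:9]>>Clc1ccccc1[C@H:8]([CH2:9][CH:3]=[O:1])[CH:4]=[CH2:5]`. In this one step, the new bond C9-C8 forms between the two ends of the chain, and O1-C5 breaks. C3-O1 rises to a double bond, and so does C5-C4. C9-C3 drops to a single bond, and so does C4-C8. At the transition state the reacting atoms form a ring of six atoms, and the shape of this ring is a boat.

The product `[CH2:5]=[CH:4][C@@H:8]([CH2:9][CH:3]=[O:1])c1ccccc1Cl` is an open-chain aldehyde and an isomer of the ether. C3 is its carbonyl carbon and O1 its carbonyl oxygen. C9 is a methylene carbon linking C3 to C8. The aryl group stays on C8, and its chlorine stays on the same ring carbon. C4 and C5 now make up a vinyl group on C8. C8 thus bears four different groups: hydrogen, the aryl group, the vinyl group and the chain through C9 to the aldehyde. It is a stereocentre in the product, drawn with one configuration.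

49 reactions that we have computed ourselves make up a card of this reaction's class: each, as drawn, a Claisen-type [3,3]-sigmatropic rearrangement of an allyl vinyl or allyl aryl ether, sulfide or amine, each with a path that joins its two ends; all of them are computed here along the path that passes through a boat-shaped saddle point, start from a 6-substituted allyl vinyl ether, and vary in the (Z) group on the end carbon of the allyl part. A barrier counts from the minimum at the reactant end of the path; all energies are electronic, at ωB97M-V/def2-TZVP//B3LYP-D3(BJ)/def2-SVP in the gas phase. From 37.4 kcal/mol to 41.1 kcal/mol run the middle eight tenths of the card's barriers; the median of all is 39.8 kcal/mol. How far such an estimate carries, the members show: left out in turn and given the median of the others, they are missed by 1.4 kcal/mol on the mean; for 82% of them the estimate lies within two kcal/mol. This reaction's own estimate, made without it, is 39.6 kcal/mol. The calculation gives a barrier of 40.7 kcal/mol. That lies inside the span of the card's middle eight tenths. At 1.1 kcal/mol too low, the estimate's miss is about as large as the card's mean error of 1.4 kcal/mol. At the saddle point, C9-C8: between 2.44 Å and 2.52 Å in eight of ten of the card's reactions, 2.49 Å by the card's estimate, 2.51 Å in the calculation; O1-C5: between 1.97 Å and 2.10 Å in eight of ten of the card's reactions, 2.03 Å by the card's estimate, 2.03 Å in the calculation. As judged by how far its bonds have changed, the saddle point is central.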